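How high is the barrier of this step, and what does its transition state look like?

Faced with `CC(C)(C)[N+:7](=[CH2:4])[O-:9].COC(=O)[CH:3]=[CH2:6]>>COC(=O)[C@@H:3]1[CH2:4][N:7](C(C)(C)C)[O:9][CH2:6]1`, the forecaster reasoned that an ester group landing on the ring carbon next to C4 would cost something in the barrier. As drawn, from left to right, this step is a 1,3-dipolar cycloaddition of a nitrone to an alkene. Partner A is `[CH2:4]=[N+:7]([O-:9])C(C)(C)C`, which bears C4, N7 and O9, and partner B is `[CH2:6]=[CH:3]C(=O)OC`, which bears C3 and C6.

Read off the drawing, C4 joins C3, the carbon that carries the ester group, and O9 joins the terminal carbon C6, so a five-membered ring closes. C4-N7 and C3-C6, both drawn double, drop to single bonds. N7 carries the tert-butyl group.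

That tert-butyl group should push the barrier up further, the forecaster argued, though the path should stay accessible. The forecaster reasoned that C4-C3 would be the more developed of the two new bonds, with negative character building up on the carbon next to the ester group. The forecaster argued that O9-C6 would stay longer and develop later, since the more electronegative end of that bond would be oxygen. The forecaster concluded that both bonds would still stand away from their final lengths, which should mark the transition state as early.

Now the calculation, one question at a time. It locates a saddle point with a single imaginary frequency of 380i cm-1, and along the path the bonds change in one stage.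

Begin with the height of the pass. For the energies, what follows is electronic energy at ωB97M-V/def2-TZVP on geometries from B3LYP-D3(BJ)/def2-SVP in the gas phase, with each barrier counted from the separated molecules, wherever nothing else is named. The transition state computed for this step is the exo one; the endo one lies lower in energy. With the saddle point and the minima on both sides kept as optimised at B3LYP-D3(BJ)/def2-SVP, the barrier in electronic energy above the separated molecules in the gas phase comes to 3.4 kcal/mol at B3LYP-D3(BJ)/def2-SVP, 3.8 kcal/mol at M06-2X/6-31G(d), 8.2 kcal/mol at ωB97X-D/6-311+G(d,p), 5.4 kcal/mol at ωB97X-D/def2-SVP and 7.5 kcal/mol at ωB97M-V/def2-TZVP. The blind forecast of 15.5 kcal/mol for the barrier in electronic energy above the separated molecules at ωB97M-V/def2-TZVP//B3LYP-D3(BJ)/def2-SVP in the gas phase proved 8.0 kcal/mol too high. The whole step, from the two molecules to the ring, comes with a reaction energy that comes to -32.5 kcal/mol between the separate, relaxed molecules of the two sides, in electronic energy at ωB97M-V/def2-TZVP//B3LYP-D3(BJ)/def2-SVP in the gas phase.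

What goes into the climb? Partner A carries an electronic distortion energy of partner A of 12.5 kcal/mol at B3LYP-D3(BJ)/def2-SVP in the gas phase. Partner B carries an electronic distortion energy of partner B of 10.5 kcal/mol at B3LYP-D3(BJ)/def2-SVP in the gas phase. Against these stands an electronic interaction energy of -19.7 kcal/mol between the two distorted partners at the transition state at B3LYP-D3(BJ)/def2-SVP in the gas phase.

Next come the two new contacts, taken one at a time. On the carbon side, the finished ring has C4-C3 measuring 1.56 Å at the product end of the path, and the saddle point has C4-C3 measuring 2.22 Å at the transition state. The forecast of 2.20 Å for C4-C3 proved 0.02 Å too short, which counts as a hit.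

On the oxygen side, the ring has O9-C6 measuring 1.44 Å at the product end of the path, and the saddle point has O9-C6 measuring 1.93 Å at the transition state. The forecast of 2.38 Å for O9-C6 proved 0.45 Å too long.

Lengths alone leave open how far the electrons have moved, so look at the bonding itself. Here charges are IAO charges and bond orders are Wiberg bond orders in the IAO basis, at B3LYP-D3(BJ)/def2-SVP. Between the partners, partner A has given up 0.08 e of charge at the transition state, and partner B has taken up 0.08 e of charge at the transition state. The orbitals of the separate molecules stand beside this: the gap from the HOMO of partner A to the LUMO of partner B at B3LYP-D3(BJ)/def2-SVP, 4.6 eV, is smaller than the gap from the HOMO of partner B to the LUMO of partner A at B3LYP-D3(BJ)/def2-SVP, 7.0 eV.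

Among the bonds already drawn, the saddle point has C4-N7 with a bond order of 1.42 at the transition state, C3-C6 with a bond order of 1.40 and N7-O9 with a bond order of 1.17. The new contacts appear with C4-C3 with a bond order of 0.36 and O9-C6 with a bond order of 0.47.

How far along the path does that place the saddle point? C4-C3 stands at 36% of its change in bond order, and O9-C6 stands at 47% of its change in bond order. The forecast that C4-C3 would lead and O9-C6 lag does not hold: O9-C6 is the shorter and more developed of the two. Averaged over the pair, the two forming bonds have made 42% of their change in bond order on average. The blind forecast that the transition state would be early does not hold: the saddle point is central.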